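`C[N:4]1[C:8](=[O:9])[C:1](=O)[C:7](Cl)=[C:3]1c1ccc(Cl)cc1`

A methyl group sits on N4 and a para-chlorophenyl group on the neighbouring C3, C7 next to C3 bears a chlorine atom, and C1 and C8 are two adjacent carbonyl carbons: `C[N:4]1[C:8](=[O:9])[C:1](=O)[C:7](Cl)=[C:3]1c1ccc(Cl)cc1>>C/[N:4]=[C:3](\c1ccc(Cl)cc1)[C:7](Cl)=[C:1]=O.[C-:8]#[O+:9]`. The step drawn here, read from left to right, is a loss of carbon monoxide from a pyrrole-2,3-dione to an imidoylketene.

On the left stands a single molecule, built on a five-membered ring of one nitrogen and four carbons. Round that ring, N4 is bonded to C8 and to C3, C8 to C1, C1 to C7, and C7 to C3 through the one carbon-carbon double bond of the ring. C8 carries O9 as its carbonyl oxygen, and C1 carries a second carbonyl oxygen. On the right stand two molecules. One is the open chain `C/[N:4]=[C:3](/[C:7](Cl)=[C:1]=O)c1ccc(Cl)cc1`, which runs from the methyl group through N4, C3 and C7 to C1. The other is carbon monoxide, `[C-:8]#[O+:9]`, made of C8 and O9 alone, with a formal negative charge on C8 and a formal positive charge on O9. Two bonds break, N4-C8 and C8-C1, and both of them end at C8. No bond forms between atoms that are apart in the reactant. N4-C3 rises to a double bond, and N4 has C3 and the methyl carbon as its two bonded neighbours on the product side. C7-C3 drops to a single bond. C1-C7 rises to a double bond, and C1 on the product side carries two double bonds, one to C7 and one to its oxygen. C8-O9 rises to a triple bond.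

Each reaction energy is taken between the separate, relaxed molecules of the two sides; the comparison is of electronic energies in the gas phase; both levels are run on one set of geometries, from B3LYP-D3(BJ)/def2-SVP. This step's reaction energy reads 46.7 kcal/mol at B3LYP-D3(BJ)/def2-SVP and 38.2 kcal/mol at B3LYP-D3(BJ)/def2-TZVP; the shift is -8.5 kcal/mol. Among the 226 steps counted for this class, the median shift is -9.1 kcal/mol and eight of ten fall between -9.6 kcal/mol and -8.5 kcal/mol; this step is among those counted and lies at the upper end of that span. As to a further step of the class, the class's rule gives that step's reaction energy at B3LYP-D3(BJ)/def2-TZVP as the one at B3LYP-D3(BJ)/def2-SVP less 9.1 kcal/mol; 0.6 kcal/mol is the margin, that span's farthest reach from its median; such a margin covers the move from one level to the other and says nothing of the error left at the second. On this step: 46.7 kcal/mol less 9.1 kcal/mol gives 37.6 kcal/mol; the calculation at B3LYP-D3(BJ)/def2-TZVP has 38.2 kcal/mol; the difference, 0.6 kcal/mol, is inside the margin.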